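Follow the step below from the reactant to the products, and say which bonds change, how high the barrier is and where on the path the transition state lies.

The step is drawn as `CC(=O)N[C@H]1C[C@@H:1]2[CH:6]=[N:2][C@H:8]1[N:9]=[N:3]2>>CC(=O)N[C@H]1C[CH:1]=[CH:6][N:2]=[CH:8]1.[N:3]#[N:9]`. In the reactant, C1 and C8 are the two bridgehead carbons, and each carries one hydrogen. Three bridges of two atoms join them. One bridge is the pair N3 and N9, held by a nitrogen-nitrogen double bond, with N3 on C1 and N9 on C8. The second bridge is the pair C6 and N2, held by a carbon-nitrogen double bond, with C6 on C1 and N2 on C8. The third bridge is saturated: a methylene group sits on C1, and the carbon that bears the acetamido group sits on C8. C8 therefore carries two nitrogen atoms, N2 and N9, while C1 carries one nitrogen atom, N3, and one carbon of the unsaturated bridge, C6. Each ring of the drawn bicycle has six members.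

On the right of the arrow stand dinitrogen, made of N3 and N9, and a single ring of six atoms that still holds the methylene group and the acetamido group. Reading the two sides against each other, two bonds break: C1-N3 and N9-C8. C1-C6 rises to a double bond, C8-N2 rises to a double bond, N2-C6 drops to a single bond, and N3-N9 rises to a triple bond.

The step drawn here, read from left to right, is a retro-Diels-Alder loss of dinitrogen from the bicyclic adduct of an azine and an alkene.

Three questions stay open. How high is the barrier? Where on the path does the transition state lie? Do C1-N3 and N9-C8 change together or one after the other?

For the energies, the level is B3LYP-D3(BJ)/def2-SVP in the gas phase and the energies are given in electronic energy, unless something else is named; a barrier is counted from the minimum at the reactant end of the path. For the bonds, by bond order is meant the Wiberg bond order in the IAO basis, by charge the IAO charge.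

The two bonds to watch are C1-N3 and N9-C8, the links from the nitrogen bridge to the two bridgeheads. In the calculation, 25% into the stretch of the path in which the bonds change, the electronic energy at B3LYP-D3(BJ)/def2-SVP in the gas phase stands at 7.3 kcal/mol above the minimum at the reactant end of the path; C1-N3 is 1.83 Å long (bond order 0.59), N9-C8 is 1.79 Å long (0.60).

Where, then, is the saddle point on this stretch? Here the transition state lies at 27% of the stretch of the path in which the bonds change. Judged by how far the bond changes have come, the transition state is early.

How high does that saddle point stand? The climb to it comes out as a barrier of 7.4 kcal/mol in electronic energy above the minimum at the reactant end of the path at B3LYP-D3(BJ)/def2-SVP in the gas phase. Beside it stands a barrier of 10.9 kcal/mol in electronic energy above the minimum at the reactant end of the path at ωB97M-V/def2-TZVP//B3LYP-D3(BJ)/def2-SVP in the gas phase.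

What of the order of the two breaking bonds? At the saddle point the answer is plain: at the transition state, C1-N3 and N9-C8 are about equally far along. Over the whole stretch, along the path C1-N3 and N9-C8 change together. C1-N3 reaches half of its change at 34% of the stretch of the path in which the bonds change, and N9-C8 reaches half of its change at 35% of that stretch. The path runs in one stage.

What remains of the links between the nitrogen bridge and the bridgeheads towards the close of the stretch? 96% into the stretch of the path in which the bonds change, the electronic energy at B3LYP-D3(BJ)/def2-SVP in the gas phase stands at 21.8 kcal/mol below the minimum at the reactant end of the path; C1-N3 is 2.52 Å long (bond order 0.05), N9-C8 is 2.47 Å long (0.06).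

The point at 96% of that stretch is not the path's end: its energy stands 11.3 kcal/mol above the minimum at the product end of the path. The calculation gives a -33.1 kcal/mol reaction energy in electronic energy between the minima at the two ends of the path at B3LYP-D3(BJ)/def2-SVP in the gas phase.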